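Notes to self on `N[CH:7]1[CH2:2][CH:1]1C/[CH:5]=[CH:6]\O>>N/[CH:7]=[CH:2]/[CH:1]1C[CH:5]1[CH2:6]O`. On seeing the structures, the forecaster pictured an ene-type shift in which a ring bond of the cyclopropane would do the job of a double bond.

What the drawing itself says. The reactant `N[CH:7]1[CH2:2][CH:1]1C/[CH:5]=[CH:6]\O` has a three-membered ring made of C7, C2 and C1. The amino group is attached to C7, H2 is attached to C2, and C1 carries a methylene group that joins it to C5. C5 and C6 share a double bond, and the hydroxyl group is attached to C6. In the product `N/[CH:7]=[CH:2]/[CH:1]1C[CH:5]1[CH2:6]O`, C2-H2 breaks and C6-H2 forms. C7-C1 breaks, which opens the old ring. C1-C5 forms, so a new three-membered ring closes from C1, the methylene carbon and C5. C7-C2 rises to a double bond, and C6-C5 drops to a single bond. The six reacting atoms H2, C2, C7, C1, C5 and C6 make up a six-membered ring at the transition state.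

Now the forecaster's reasoning. The forecaster reasoned that one small ring is traded for another, so the product should gain only a weak push. It thought that the main gain would be the amino group standing next to the new double bond. The forecaster argued that the amino group should help to loosen the ring bond that opens. It reasoned that the enol double bond would be a poor partner for the incoming carbon, so the barrier should stay demanding. The forecaster judged that taking a hydrogen from an unactivated ring carbon should be costly as well. With so weak a push, it expected a central transition state. There H2 should be about evenly shared, and the opening ring bond should be stretched but partly bonded.

On to the calculation, geometry before energy. The saddle point shows lengths of 1.52 Å for C6-H2 and 2.10 Å for C1-C5 and 1.29 Å for C2-H2 and 2.29 Å for C7-C1 at the transition state. For the bookkeeping of the bonds: by bond order is meant the Wiberg bond order in the IAO basis, by charge the IAO charge, at B3LYP-D3(BJ)/def2-SVP on the data set's geometries. The two breaking bonds come out as C2-H2 with a bond order of 0.56 at the transition state and C7-C1 with a bond order of 0.25. The two forming bonds come out as C6-H2 with a bond order of 0.34 and C1-C5 with a bond order of 0.43. By both length and bond order, H2 is less evenly shared than the forecaster expected, and is held more by C2 than by C6. The two bonds that only change order appear as C7-C2 with a bond order of 1.25 and C6-C5 with a bond order of 1.40. On the ring opening: C7-C1 stands at 74% of its change in bond order. On the ring opening against the ring closure: at the transition state, C7-C1 is further along than C1-C5. On the hydrogen's old bond: at the transition state, C2-H2 is less advanced than C7-C1. On the hydrogen's new bond: at the transition state, C6-H2 is less advanced than C7-C1. As an average: the four forming and breaking bonds have made 49% of their change in bond order on average at the transition state. The charges are worth a line too: the calculation gives a charge of 0.11 e on H2 and a charge of 0.04 e on C7.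

Energies next, with the convention stated once: unless something else is named, an energy here is an electronic energy at B3LYP-D3/TZVP in the gas phase, and a barrier is counted from the reactant as the data set optimised it on its own. The RGD1 data set reports no path followed from this saddle point at a DFT level; it assigned the saddle point to this reaction with a trained classifier; the energies, at B3LYP-D3/TZVP, are the set's own, and the bond orders and charges are ours, at B3LYP-D3(BJ)/def2-SVP on the set's geometries. The calculation gives a 63.4 kcal/mol barrier in electronic energy at B3LYP-D3/TZVP in the gas phase (above the reactant as the data set optimised it on its own). For the balance of the two sides it gives a reaction energy of -4.3 kcal/mol in electronic energy at B3LYP-D3/TZVP in the gas phase (between the molecules of the two sides, each as the data set optimised it on its own). For the way back it gives a reverse barrier in electronic energy at B3LYP-D3/TZVP in the gas phase (above the product as the data set optimised it on its own) that comes to 67.7 kcal/mol.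

Verdicts, item by item. On the barrier: the blind forecast of 36.0 kcal/mol for the barrier in electronic energy at B3LYP-D3/TZVP in the gas phase (above the reactant as the data set optimised it on its own) lies 27.4 kcal/mol under the calculated value. On the hydrogen's old bond: the blind forecast of 1.35 Å for C2-H2 at the transition state is 0.06 Å longer than the calculated value and counts as a hit. On the opening ring bond: the forecast of 2.05 Å for C7-C1 is 0.24 Å shorter than the calculated value. On the position of the transition state: the blind forecast that the transition state would be central holds: this is a central transition state.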